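`N#CC[N:4]=[N+:5]=[N-:2].COC[C:9](C)=[CH2:8]`

The bonds change in a ring of five atoms: N4, N5 and N2 of the azide `N#CC[N:4]=[N+:5]=[N-:2]`, and C8 and C9 of the alkene `COC[C:9](C)=[CH2:8]`. N4 bears the cyanomethyl group, and N2 is the terminal nitrogen with the formal negative charge. C8 is the methylene end of the alkene; C9 carries the methyl group and the methoxymethyl group.

Which bonds must change to give `COC[C@:9]1(C)[N:2]=[N:5][N:4](CC#N)[CH2:8]1`? N4-C8 forms and N2-C9 forms, and the drawn double bonds C8-C9 and N4-N5 drop to single bonds. Two molecules become one, and the ring of the product contains three nitrogen atoms and two carbon atoms.

How high is the saddle point, and what is meant by that height? A convention comes before any value: barriers are counted from the separated molecules; unless something else is named they are given in electronic energy, in the gas phase, at ωB97M-V/def2-TZVP//B3LYP-D3(BJ)/def2-SVP. With it in place, the computed climb is a barrier of 18.7 kcal/mol in electronic energy above the separated molecules at ωB97M-V/def2-TZVP//B3LYP-D3(BJ)/def2-SVP in the gas phase.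

What does the vibrational ground state do to this value? Here going from electronic energy to electronic energy with zero-point energy at B3LYP-D3(BJ)/def2-SVP in the gas phase raises the barrier, counted from the separated molecules, by 1.1 kcal/mol. The result is a barrier of 19.8 kcal/mol in electronic energy with zero-point energy above the separated molecules at ωB97M-V/def2-TZVP//B3LYP-D3(BJ)/def2-SVP in the gas phase.

What happens on passing to enthalpy? In the frequency calculation, going from electronic energy to enthalpy at B3LYP-D3(BJ)/def2-SVP in the gas phase moves the barrier, counted from the separated molecules, by 0.5 kcal/mol, which counts as about the same. The same saddle point then has a barrier of 19.2 kcal/mol in enthalpy above the separated molecules at ωB97M-V/def2-TZVP//B3LYP-D3(BJ)/def2-SVP in the gas phase.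

How does the free energy compare? For this step, going from electronic energy to free energy (harmonic, 1 atm) at B3LYP-D3(BJ)/def2-SVP in the gas phase raises the barrier, counted from the separated molecules, by 13.9 kcal/mol. The calculation arrives at a barrier of 32.6 kcal/mol in free energy (harmonic, 1 atm) above the separated molecules at ωB97M-V/def2-TZVP//B3LYP-D3(BJ)/def2-SVP in the gas phase.

Does the treatment of the low vibrational modes matter? With that treatment, going from electronic energy to free energy (low modes after Grimme, 1 atm) at B3LYP-D3(BJ)/def2-SVP in the gas phase raises the barrier, counted from the separated molecules, by 14.6 kcal/mol. The corresponding value is a barrier of 33.3 kcal/mol in free energy (low modes after Grimme, 1 atm) above the separated molecules at ωB97M-V/def2-TZVP//B3LYP-D3(BJ)/def2-SVP in the gas phase.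

Which concentration does a free energy refer to? The standard state of a free energy for dissolved species is a concentration of one mole per litre for each of them, in place of the pressure of one atmosphere used for a gas. With harmonic modes, going from electronic energy to free energy (harmonic, 1 M) at B3LYP-D3(BJ)/def2-SVP in the gas phase raises the barrier, counted from the separated molecules, by 12.0 kcal/mol. This corresponds to a barrier of 30.7 kcal/mol in free energy (harmonic, 1 M) above the separated molecules at ωB97M-V/def2-TZVP//B3LYP-D3(BJ)/def2-SVP in the gas phase. When both choices are made at once, going from electronic energy to free energy (low modes after Grimme, 1 M) at B3LYP-D3(BJ)/def2-SVP in the gas phase raises the barrier, counted from the separated molecules, by 12.7 kcal/mol. The last way of quoting this saddle point is a barrier of 31.4 kcal/mol in free energy (low modes after Grimme, 1 M) above the separated molecules at ωB97M-V/def2-TZVP//B3LYP-D3(BJ)/def2-SVP in the gas phase.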